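`C[SiH:8](C)[C@H:6]1[CH:7]=[CH:5][CH:9]=[C:4]1c1ccccc1`

Begin with what the drawing can vouch for. The dimethylsilyl group sits on C6, a ring carbon that also carries one hydrogen. Its ring neighbour C4 carries the phenyl group. The ring has five carbons. The reaction as drawn is `C[SiH:8](C)[C@H:6]1[CH:7]=[CH:5][CH:9]=[C:4]1c1ccccc1>>C[SiH:8](C)[C@@:4]1(c2ccccc2)[CH:6]=[CH:7][CH:5]=[CH:9]1`.

The step drawn here, read from left to right, is a [1,5]-sigmatropic shift of a silyl group around a cyclopentadiene ring.

Which bonds have to change? Si8-C6 breaks and Si8-C4 forms. C6-C7 rises to a double bond, and so does C9-C5. C4-C9 drops to a single bond, and so does C5-C7. In the product, C4 holds both silicon and the phenyl group.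

What could anyone claim from the structures alone? The forecaster pictured silicon bridging C6 and C4 with partial bonds to both. It thought the weak silicon-carbon bond would ease the shift. It also thought the phenyl group would give that bridge no real help. In the reactant the phenyl group should be conjugated with the diene. The forecaster expected that conjugation to be lost in the product. It argued that silicon on the substituted carbon would offer some compensation. The forecaster judged the lost conjugation to be the larger term. It concluded that the product should lie above the reactant.

Those are claims, so how high is the saddle point? The terms of the count come next: what follows is electronic energy at ωB97M-V/def2-TZVP on geometries from B3LYP-D3(BJ)/def2-SVP in the gas phase wherever nothing else is named, with each barrier counted from the reactant at its lowest located minimum. On these terms the calculation has a 15.5 kcal/mol barrier in electronic energy above the reactant at its lowest located minimum at ωB97M-V/def2-TZVP//B3LYP-D3(BJ)/def2-SVP in the gas phase.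

The blind forecast of 15.0 kcal/mol for the barrier in electronic energy above the reactant at its lowest located minimum at ωB97M-V/def2-TZVP//B3LYP-D3(BJ)/def2-SVP in the gas phase lies 0.5 kcal/mol under the calculated value and counts as a hit.

Is that the whole answer? A barrier means little until its kind of energy is named. Does zero-point energy matter? The count that includes it has a 15.3 kcal/mol barrier in electronic energy with zero-point energy above the reactant at its lowest located minimum at ωB97M-V/def2-TZVP//B3LYP-D3(BJ)/def2-SVP in the gas phase. Enthalpy brings a 14.9 kcal/mol barrier in enthalpy above the reactant at its lowest located minimum at ωB97M-V/def2-TZVP//B3LYP-D3(BJ)/def2-SVP in the gas phase. The harmonic treatment of free energy yields a 15.9 kcal/mol barrier in free energy (harmonic, 1 atm) above the reactant at its lowest located minimum at ωB97M-V/def2-TZVP//B3LYP-D3(BJ)/def2-SVP in the gas phase.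

What about the soft vibrations? The treatment of low modes after Grimme gives each vibration an entropy between that of a harmonic oscillator and that of a free rotor, closer to the rotor the softer the vibration, while zero-point energy and enthalpy stay harmonic. This treatment yields a 15.8 kcal/mol barrier in free energy (low modes after Grimme, 1 atm) above the reactant at its lowest located minimum at ωB97M-V/def2-TZVP//B3LYP-D3(BJ)/def2-SVP in the gas phase.

Does the standard state matter? The harmonic count then has a 15.9 kcal/mol barrier in free energy (harmonic, 1 M) above the reactant at its lowest located minimum at ωB97M-V/def2-TZVP//B3LYP-D3(BJ)/def2-SVP in the gas phase. The Grimme count has a 15.8 kcal/mol barrier in free energy (low modes after Grimme, 1 M) above the reactant at its lowest located minimum at ωB97M-V/def2-TZVP//B3LYP-D3(BJ)/def2-SVP in the gas phase.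

Where does the count start? The minimum at the reactant end of the path is a starting point of its own. From it the calculation has a 15.6 kcal/mol barrier in electronic energy above the minimum at the reactant end of the path at ωB97M-V/def2-TZVP//B3LYP-D3(BJ)/def2-SVP in the gas phase.

And where does the step lead? The path ends on a reaction energy in electronic energy between the minima at the two ends of the path at ωB97M-V/def2-TZVP//B3LYP-D3(BJ)/def2-SVP in the gas phase that comes to 5.3 kcal/mol. The calculation also has a reaction energy in electronic energy between the separate, relaxed molecules of the two sides at ωB97M-V/def2-TZVP//B3LYP-D3(BJ)/def2-SVP in the gas phase that comes to 5.2 kcal/mol. A further figure is a reaction energy in electronic energy between the minima at the two ends of the path at B3LYP-D3(BJ)/def2-SVP in the gas phase that comes to 7.2 kcal/mol.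

The blind forecast of 2.0 kcal/mol for the reaction energy in electronic energy between the separate, relaxed molecules of the two sides at ωB97M-V/def2-TZVP//B3LYP-D3(BJ)/def2-SVP in the gas phase lies 3.2 kcal/mol under the calculated value.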